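In `[CH:9]#[N+:5][NH-:8].C[C:2](C)=[CH2:6]>>C[C:2]1(C)[NH:8][N:5]=[CH:9][CH2:6]1`, which bonds between the labelled atoms have to be made and broken, and how high is the barrier of the step? The step drawn here, read from left to right, is a 1,3-dipolar cycloaddition of a nitrile imine to an alkene. Two bonds have to be made, C9-C6 and N8-C2, and none has to be broken. The molecule `[CH:9]#[N+:5][NH-:8]` is a chain of three heavy atoms. C9 bears one hydrogen and is joined by a triple bond to N5, and N5 is joined to N8, which also bears one hydrogen. N5 carries the formal positive charge and N8 the formal negative charge. The two ends of this chain, C9 and N8, are the atoms that take up the new bonds. The alkene `[CH2:6]=[C:2](C)C` has its double bond between C6 and C2. C6 is a methylene end with two hydrogens, while C2 bears two methyl groups and no hydrogen. The drawn product pairs the ends in one definite way: the carbon end of the chain, C9, meets the methylene end, C6, and the nitrogen end of the chain, N8, meets the methyl-bearing C2. In the same step, C6-C2 drops to a single bond and C9-N5 drops to a double bond. N5-N8 is drawn as a single bond on both sides of the arrow. At the saddle point the reacting atoms C9, N5, N8, C2 and C6 form a ring of five atoms. The product `C[C:2]1(C)[CH2:6][CH:9]=[N:5][NH:8]1` holds a new ring of five atoms and carries no formal charges. In it, C2 bears N8 beside its two methyl groups, C6 is a ring methylene, and N8 keeps its hydrogen. Barriers from the separated molecules, in electronic energy, in the gas phase, on geometries optimised at B3LYP-D3(BJ)/def2-SVP. Between B3LYP-D3(BJ)/def2-SVP and B3LYP-D3(BJ)/def2-TZVP this step's barrier moves by +2.3 kcal/mol: from 5.9 kcal/mol to 8.2 kcal/mol. The class's own record, 173 steps computed alike: a median move of +2.6 kcal/mol, eight of ten from +2.1 kcal/mol to +3.9 kcal/mol: this step lies inside that span. The barrier at B3LYP-D3(BJ)/def2-SVP with the class's median added came within 1.3 kcal/mol of the barrier at B3LYP-D3(BJ)/def2-TZVP in eight of ten or more of these steps: allow for as much on a next step of the class. For this step the sum is 8.5 kcal/mol and the barrier at B3LYP-D3(BJ)/def2-TZVP 8.2 kcal/mol: 0.3 kcal/mol apart, within the allowance; without the median added the miss is 2.3 kcal/mol; this step is itself among the 173 steps counted.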